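`CC(=O)O[C:1]1=[CH:6][CH2:8][CH2:7]1`

The bonds to be made and broken lie among C1, C6, C7 and C8 in the reaction `CC(=O)O[C:1]1=[CH:6][CH2:8][CH2:7]1>>CC(=O)O[C:1]([CH:6]=[CH2:8])=[CH2:7]`. As drawn, from left to right, this step is an electrocyclic ring opening of a cyclobutene. The reactant is cyclobutenyl acetate, a carbocycle of four carbon atoms. Its ring runs C1, C6, C8, C7 and back to C1, with a double bond between C1 and C6 and single bonds along the rest of the ring. C1 carries the acetoxy group through an oxygen atom and bears no hydrogen. C6 is the other alkene carbon and bears one hydrogen. C8 and C7 are methylene carbons, joined to each other and each to one alkene carbon: C8 to C6, and C7 to C1. The acetoxy group is the only substituent on the ring, and none of its own bonds changes in this step. All four bonds that change belong to the ring. C8-C7 breaks. No bond forms between atoms that stand apart in the reactant. C8-C6 rises to a double bond. C1-C7 rises to a double bond. C6-C1 drops to a single bond. The product is an open-chain diene with no ring: C7 and C8 are now terminal methylene ends, C6 bears its one hydrogen, and C1, an inner carbon of the chain, bears the acetoxy group beside its new double bond to C7. Both barriers are electronic energies in the gas phase, counted from the reactant at its lowest located minimum, on geometries from B3LYP-D3(BJ)/def2-SVP. At B3LYP-D3(BJ)/def2-SVP this step's barrier is 36.1 kcal/mol, at ωB97M-V/def2-TZVP 38.4 kcal/mol: a move by +2.3 kcal/mol. Eight of ten of the 208 steps of its class computed alike show a move between +1.7 kcal/mol and +4.7 kcal/mol, with a median of +3.4 kcal/mol: this step lies inside that span. A next step of this class computed alike: its barrier at B3LYP-D3(BJ)/def2-SVP plus the class's median, give or take 1.7 kcal/mol, is what to expect at ωB97M-V/def2-TZVP: it held in eight of ten or more of these steps. This step's own sum, 39.5 kcal/mol, misses its barrier at ωB97M-V/def2-TZVP by 1.1 kcal/mol: within the allowance.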